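How high is the climb when this allyl group moves from sulfur to nitrogen, and how far have the bonds come at the top?

Start with what the forecaster had in hand: the drawing, `CCCS(=O)(=O)[N:8]=[S@:9](C)[CH2:3][C:6](C)=[CH2:7]>>CCCS(=O)(=O)[N:8]([CH2:7][C:6](C)=[CH2:3])[S:9]C`, along with the bonds that change, the level and the medium. The numbers of the calculation stayed hidden from it.

Let us read that drawing patiently, atom by atom. On the left, S9 carries a methyl group, a double bond to N8 and the methylene carbon C3. N8 carries the propylsulfonyl group. C3 is bound to C6, and C6 carries a methyl group and a double bond to the terminal carbon C7. Now read the right side the same way. N8 is still bound to S9 and has gained C7, while C3 has left sulfur and is drawn double to C6. So C7-N8 forms, C3-S9 breaks, C6-C3 rises to a double bond, and C7-C6 and N8-S9 each drop to a single bond.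

As drawn, from left to right, this step is a [2,3] rearrangement of an allyl sulfilimine to an N-allyl sulfenamide.

What could be reasoned from this alone? The forecaster pictured one cyclic transition state that carries all these changes. It reasoned that the sulfonyl group would leave N8 a modest nucleophile. It reasoned that the sulfur-nitrogen bond would be partly double and that the lone pair on N8 would be ready to engage C7. It thought the methyl group on C6 should help lower the barrier. The forecaster thought the product should be considerably more stable than the reactant, so the step should run strongly downhill. The forecaster concluded that the transition state should come early. It expected C3-S9 to be stretched only moderately and C7-N8 to be still long. It guessed one value for the barrier and one distance for each of these two bonds.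

Now to the calculation, beginning with the energy. Unless something else is named, an energy here is an electronic energy at ωB97X-D/def2-TZVP on geometries from B3LYP-D3(BJ)/def2-SVP in the gas phase and a barrier is counted from the minimum at the reactant end of the path. The calculation gives a barrier of 19.3 kcal/mol at ωB97X-D/def2-TZVP//B3LYP-D3(BJ)/def2-SVP in the gas phase, in electronic energy, above the minimum at the reactant end of the path. The blind forecast of 22.0 kcal/mol for the barrier in electronic energy above the minimum at the reactant end of the path at ωB97X-D/def2-TZVP//B3LYP-D3(BJ)/def2-SVP in the gas phase came out 2.7 kcal/mol too high. Next comes a -16.8 kcal/mol reaction energy at ωB97X-D/def2-TZVP//B3LYP-D3(BJ)/def2-SVP in the gas phase, in electronic energy, between the minima at the two ends of the path.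

The saddle point itself has a single imaginary frequency of 234i cm-1. Of the stretching of the two forming and breaking bonds in the imaginary mode, C7-N8 makes up 53%.

Take the bond to sulfur, which starts from C3-S9 measuring 1.88 Å at the reactant end of the path. The optimised saddle point has C3-S9 measuring 2.39 Å at the transition state. The forecast of 2.35 Å for C3-S9 came out 0.04 Å too short, which counts as a hit.

On the nitrogen side, the new bond settles at C7-N8 measuring 1.48 Å at the product end of the path. The saddle point has C7-N8 measuring 2.38 Å at the transition state. The forecast of 2.20 Å for C7-N8 came out 0.18 Å too short.

Lengths are one measure, and electrons give another. By bond order is meant the Wiberg bond order in the IAO basis, by charge the IAO charge, at B3LYP-D3(BJ)/def2-SVP. Sulfur goes from a charge of 0.88 e on S9 at the reactant end of the path to a charge of 0.57 e on S9 at the transition state. Nitrogen goes from a charge of -0.99 e on N8 at the reactant end of the path to a charge of -0.85 e on N8 at the transition state.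

How far have the bonds come at the top? The two reacting bonds show a bond order of 0.24 for C7-N8 and a bond order of 0.40 for C3-S9. In the three-carbon chain, the computed structure shows a bond order of 1.37 for C6-C3 and a bond order of 1.55 for C7-C6. C7-N8 has made 23% of its change in bond order, and C3-S9 has made 52% of its change in bond order. On average the two forming and breaking bonds stand at 38% of their change in bond order. The blind forecast that the transition state would be early holds: this is an early transition state.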